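`Cc1ccc([C:6]2=[CH:4][CH2:7][C:3](=[O:1])[CH2:9]2)cc1>>Cc1ccc([C:6]([CH:4]=[CH2:7])=[CH2:9])cc1.[C-:3]#[O+:1]`

`Cl[C:6]1=[CH:4][CH2:7][C:3](=[O:1])[CH2:9]1>>[O+:1]#[C-:3].Cl[C:6]([CH:4]=[CH2:7])=[CH2:9]`

Taken from left to right as drawn, the one reaction is a cheletropic loss of carbon monoxide from a cyclic ketone to a diene and so is the other.

The two structures differ at a single position: C6 bears a 4-methylphenyl group in the 4-methylphenyl member and a chlorine atom in the chloro member. On the left-hand side of each reaction stands one molecule, a five-membered ring of C3, C7, C4, C6 and C9. C3 is the carbonyl carbon, doubly bonded to O1, and the ring double bond joins C4 and C6. On the right-hand side stand two molecules: carbon monoxide, made up of C3 and O1 and drawn with opposite formal charges on these two atoms, and an open chain of four carbons in the sequence C7, C4, C6, C9. In both reactions C7-C3 and C9-C3 break, and the ring is gone. C7-C4 rises to a double bond, C6-C9 rises to a double bond, C3-O1 rises to a triple bond, and C4-C6 drops to a single bond. On each side the changed group sits directly on C6, an atom of two of these changed bonds. On the left-hand side, C9 lies between C6 and C3.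

For both members the reaction energy is taken between the separate, relaxed molecules of the two sides, right-hand side less left-hand side; reaction energies are ranked with their signs, the more negative being the lower, and not ranked at 1.0 kcal/mol or less apart; structures are not part of the comparison: reactants and products are those of B3LYP-D3(BJ)/def2-SVP, and so are the harmonic frequencies; the level B3LYP-D3(BJ)/def2-SVP and the gas phase are common to the four reaction energies; in the zero-point-corrected energy each molecule's electronic energy is raised by the zero-point energy of its harmonic vibrations.

The 4-methylphenyl member has a reaction energy of 32.3 kcal/mol in electronic energy, the chloro member one of 28.3 kcal/mol: a difference of 4.0 kcal/mol, and the chloro member lies lower.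

The 4-methylphenyl member's reaction energy in the zero-point-corrected energy amounts to 28.2 kcal/mol, the chloro member's to 24.2 kcal/mol; the difference comes to 4.0 kcal/mol, and the lower value belongs to the chloro member.

The chloro member's reaction energy less the 4-methylphenyl member's equals the energy of an exchange on paper, in which the chloro member's reaction runs forwards and the 4-methylphenyl member's backwards.

Between electronic energy and the zero-point-corrected energy the shifts in reaction energy are -4.1 kcal/mol for the 4-methylphenyl member, -4.1 kcal/mol for the chloro member; the difference is -4.0 kcal/mol both times: unchanged to the tenth.

The count for this class covers 320 pairs built from 264 reactions: a pair's difference changes by a median of 0.1 kcal/mol, against 4.1 kcal/mol for a reaction energy alone, both as sizes; in eight pairs out of ten the change is 0.3 kcal/mol or less; for the 192 pairs that can be ranked in electronic energy, the ranking in the zero-point-corrected energy is the same in 178, reversed in none and too close to call in 14; this pair is part of that count.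

On a further pair from this class, carry the difference in electronic energy over unchanged; eight times out of ten the difference in the zero-point-corrected energy lies within 0.3 kcal/mol of that; the ranking is kept in 178 of 192 ranked pairs; single reaction energies are shifted at least twice as much, 4.1 kcal/mol against 0.1 kcal/mol in the median; the accuracy of the harmonic treatment is not what these counts test.

In this pair the difference is the same to the tenth at both settings, within the rule's 0.3 kcal/mol; and the chloro member keeps the lower reaction energy from electronic energy to the zero-point-corrected energy.

How often such an estimate holds was counted on some computed cases of the class; for further cases it may hold less often.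

The electronic reaction energies are better taken from ωB97M-V/def2-TZVP, which on the same geometries gives +26.6 kcal/mol for the 4-methylphenyl member and +24.0 kcal/mol for the chloro member.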